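`CC[N+:6](=[CH2:9])[O-:3].COC(=O)OC[C:7]#[CH:8]>>CC[N:6]1[CH2:9][CH:8]=[C:7](COC(=O)OC)[O:3]1`

`CC[N+:6](=[CH2:9])[O-:3].CCOC[C:7]#[CH:8]>>CCOC[C:7]1=[CH:8][CH2:9][N:6](CC)[O:3]1`

Read from left to right, both reactions drawn here are of one class: each is a 1,3-dipolar cycloaddition of a nitrone to an alkyne.

The single change between the two structures lies on the alkyne: the methoxycarbonyloxy member carries a methoxycarbonyloxy group where the ethoxy member carries an ethoxy group. In each member this group is bonded to a methylene carbon, and that methylene carbon is bonded to C7, which places the group one atom away from a reacting atom. The partner of each alkyne is the same nitrone, in which N6 carries an ethyl group, a double bond to the methylene carbon C9 and a single bond to O3; N6 bears the positive formal charge and O3 the negative one. The alkyne's terminal carbon, C8, bears one hydrogen. Two bonds form in both reactions: C9-C8 forms between the methylene end of the nitrone and the terminal alkyne carbon, and O3-C7 forms between the nitrone oxygen and the substituted alkyne carbon. No bond is drawn as breaking. C9-N6 drops to a single bond and C8-C7 drops to a double bond. Each product is a neutral five-membered ring of O3, N6, C9, C8 and C7, with the ethyl group on N6 and the substituted methylene carbon on C7.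

The level B3LYP-D3(BJ)/def2-SVP and the gas phase apply to every barrier here; both kinds of energy rest on the geometries computed at B3LYP-D3(BJ)/def2-SVP, and the harmonic frequencies are computed there too; either member's barrier starts from the separated molecules; no lower barrier is named where the two lie within 1.0 kcal/mol; a zero-point-corrected energy holds the electronic energy and the zero-point energy of the harmonic vibrations.

In electronic energy one finds a barrier of 4.0 kcal/mol for the methoxycarbonyloxy member and of 7.0 kcal/mol for the ethoxy member; the methoxycarbonyloxy member's is the lower by 3.0 kcal/mol.

In the zero-point-corrected energy, the methoxycarbonyloxy member has a barrier of 5.2 kcal/mol and the ethoxy member one of 8.2 kcal/mol: the methoxycarbonyloxy member has the lower barrier, by 3.0 kcal/mol.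

With the change of the kind of energy the methoxycarbonyloxy member's barrier moves by +1.2 kcal/mol and the ethoxy member's by +1.2 kcal/mol: taken as the ethoxy member's barrier less the methoxycarbonyloxy member's, the gap is +3.0 kcal/mol before the change and after, the same to the tenth.

Over 438 counted pairs, made of 420 reactions of this class, by size, the median move is 1.1 kcal/mol for a barrier and 0.1 kcal/mol for a gap, and eight gaps of ten move by 0.3 kcal/mol or less; taken over the 285 pairs whose gap is called in electronic energy: the same order in the zero-point-corrected energy in 274, the other order in none, too close to call in 11; this pair is among those counted.

As for a further pair of this class, take the gap in electronic energy as the estimate of the gap in the zero-point-corrected energy, usually to within 0.3 kcal/mol; a single barrier is another matter: its median move, 1.1 kcal/mol, is at least twice the gap's, 0.1 kcal/mol; the 0.3 kcal/mol comes from the spread of the gaps' moves and says nothing of the error of the harmonic treatment.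

With 0.0 kcal/mol, the move of this pair's gap lies within the allowance of 0.3 kcal/mol; the methoxycarbonyloxy member has the lower barrier in electronic energy and in the zero-point-corrected energy alike: the order holds.

How often such an estimate holds was counted on some computed cases of the class; for further cases it may hold less often.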